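`CC(C)(C)[C:1]1=[CH:3][C:6](C)(C)[S:4][CH:9]=[CH:7]1`

C6 carries two methyl groups and is bonded to S4 in the ring. C3, its other neighbour, carries one hydrogen, and C1 beyond it carries the tert-butyl group. On the other side of S4, C9 and C7 each carry one hydrogen, and C7 is joined to C1, which completes the ring.

The step as drawn is `CC(C)(C)[C:1]1=[CH:3][C:6](C)(C)[S:4][CH:9]=[CH:7]1>>CC(C)(C)/[C:1]([CH:3]=[C:6](C)C)=[CH:7]/[CH:9]=[S:4]`.

As drawn, from left to right, this step is a six-electron ring opening of a 2H-thiopyran, in which the bond from sulfur to the saturated ring carbon breaks, to an open-chain thiocarbonyl compound with a cis middle double bond.

S4-C6 is the one bond that breaks. As drawn, S4-C9, C6-C3 and C1-C7 each rise to a double bond, and C3-C1 and C7-C9 each drop to a single bond. In the open chain C6 keeps its two methyl groups and C1 keeps the tert-butyl group, while S4 sits at the chain end, double-bonded to C9.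

From these structures the forecaster reasoned that with nothing else made or broken the path should run in one stage through a single transition state. The forecaster judged the π part of a carbon-sulfur double bond to be weak compared with the carbon-sulfur single bond it replaces. It concluded that the opening should cost energy and that the transition state should lie late, looking like the open chain with S4-C6 largely broken. The forecaster thought the two methyl groups on C6 should lower the barrier somewhat. The forecaster reasoned that sulfur should sit somewhat above the oxygen analogues, with its weaker product double bond.

Now to the calculation. The level is B3LYP-D3(BJ)/def2-SVP in the gas phase, the energies are given in electronic energy and a barrier is counted from the minimum at the reactant end of the path, unless something else is named. By bond order is meant the Wiberg bond order in the IAO basis, by charge the IAO charge.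

Take S4-C6 as the bond to watch along the path: once 1% of the stretch of the path in which the bonds change lies behind, the electronic energy at B3LYP-D3(BJ)/def2-SVP in the gas phase has come to 5.1 kcal/mol above the minimum at the reactant end of the path; S4-C6 measures 2.00 Å (bond order 0.89).

Where along the way does S4-C6 reach the middle of its change? S4-C6 has made half of its change by 48% of the stretch of the path in which the bonds change.

Where does the transition state lie? 66% of that stretch lies before the transition state. The blind forecast that the transition state would be late holds: judged by how far the bond change has come at the transition state, 74% (under 40% early, over 60% late), the transition state is late; the per cent of the stretch says where it lies on the way, which is another measure.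

How high is the climb? One figure is a 31.4 kcal/mol barrier at ωB97M-V/def2-TZVP//B3LYP-D3(BJ)/def2-SVP in the gas phase, in electronic energy, above the minimum at the reactant end of the path. The path's own figure is a 23.1 kcal/mol barrier at B3LYP-D3(BJ)/def2-SVP in the gas phase, in electronic energy, above the minimum at the reactant end of the path. The blind forecast of 28.0 kcal/mol for the barrier in electronic energy above the minimum at the reactant end of the path at B3LYP-D3(BJ)/def2-SVP in the gas phase proved 4.9 kcal/mol too high.

As to the shape of the path, the blind forecast that the path would run in one stage holds: the path runs in one stage.

Look again at S4-C6: once 99% of the stretch of the path in which the bonds change lies behind, the electronic energy at B3LYP-D3(BJ)/def2-SVP in the gas phase has come to 21.3 kcal/mol above the minimum at the reactant end of the path; S4-C6 measures 2.96 Å (bond order 0.07).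

At 99% of that stretch the path is not yet at its end: the energy there lies 3.1 kcal/mol above the minimum at the product end of the path. The calculation gives a reaction energy of 18.2 kcal/mol at B3LYP-D3(BJ)/def2-SVP in the gas phase, in electronic energy, between the minima at the two ends of the path.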